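In `CC1(C)[C@H](C(=O)OCc2ccc(C(=O)[O-])cc2)N2C(=O)[C@H](NC(=O)C(F)(F)F)[C@@H]2[S@@+:7]1[O-:3].C=C[CH2:8][Br:6]>>C=C[CH2:8][O:3][S@+:7]1[C@H]2[C@@H](NC(=O)C(F)(F)F)C(=O)N2[C@@H](C(=O)OCc2ccc(C(=O)[O-])cc2)C1(C)C.[Br-:6]` one bond has to be made, O3-C8, and one has to be broken, C8-Br6. O3 is the oxygen on S7, and the substrate is drawn with a negative charge on O3 and a positive charge on S7. The same molecule has a carboxylate group on the benzene ring of its benzyl ester. C8 is the methylene carbon of the allyl bromide, the carbon that bears Br6. In the products C8 is bonded to O3, and the bromine is a bromide anion.

The change drawn is a halide displacement at carbon by an anion.

As a synthetic chemist I want one figure for this step. How high is the saddle point? And does that figure change with the kind of energy I quote, or with the place I count from?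

For the figures here, gas-phase electronic energy is meant, counted from the isolated molecules, except where stated. Both geometries and energies come from a neural network potential named OrbMol v2. The calculation gives the step a barrier that comes to 28.6 kcal/mol above the separate molecules, in electronic energy. The barrier belongs to a single initial conformer.

That is the bare electronic figure. What I plan around is free energy, and here the soft vibrations get special handling. In the treatment of low modes after Grimme, each vibration's entropy lies between that of a harmonic oscillator and that of a free rotor, and the softer the vibration, the closer it comes to the rotor, while zero-point energy and enthalpy stay harmonic. In free energy (low modes treated after Grimme, 298 K, 1 atm), the barrier from the separate molecules lies 14.3 kcal/mol higher than in electronic energy. For the same saddle point that makes a barrier that comes to 42.9 kcal/mol above the separated molecules, in free energy.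

One question remains: from where is the barrier counted? The two partners can stand apart, or they can stand as the pair that they form. From the two partners' complex the electronic barrier is 8.3 kcal/mol higher than from the separated molecules. That second count gives a barrier that comes to 36.9 kcal/mol above the complex of both partners, in electronic energy. Beside it stands a barrier that comes to 37.3 kcal/mol above the complex of both partners, in free energy. The potential was built to copy ωB97M-V in def2-TZVPD.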